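`[H]/N=[C:8](/C)[CH2:4]/[CH:2]=[NH+:3]\[CH-:1]N`

An amino group sits on C1, and a methyl group and an imine nitrogen sit on C8, in the step `[H]/N=[C:8](/C)[CH2:4]/[CH:2]=[NH+:3]\[CH-:1]N>>[H]/N=[C:8](/C)[CH:1](N)[NH:3][CH:2]=[CH2:4]`. In this step, as in every member of its class, a carbon-carbon bond forms, a carbon-carbon bond breaks, a carbon-carbon single bond becomes a double bond and a carbon-nitrogen double bond becomes a single bond; the members are steps that start from one molecule, all from a public data set and recomputed here. The class takes in which changing bonds share an atom and leaves out all else in a structure; in size the members go up to 9 non-hydrogen atoms. The reactant is an open chain with opposite formal charges on adjacent atoms. Along it the reacting atoms run in the sequence C1, N3, C2, C4, C8. C1 is a carbanion carbon with one hydrogen; N3 bears the positive charge and one hydrogen and is doubly bonded to C2; C2 has one hydrogen; and C4 is a methylene carbon between C2 and the imine carbon C8. In the step, C8 passes with its imine nitrogen and methyl group from C4 to C1: C1-C8 forms, C8-C4 breaks, and C2-C4 rises to a double bond, while the double bond between C2 and N3 is lost. The product carries no formal charges. New in it are the bond from C1 to C8 and a vinyl group on N3, made up of C2 and a methylene end at C4. C1 now bears one hydrogen, the amino group, N3 and C8, and N3 is an amine nitrogen with one hydrogen. The geometries come from B3LYP-D3(BJ)/def2-SVP; the barriers, electronic energies in the gas phase, count from the minimum at the reactant end of the path. From B3LYP/def2-SVP to B3LYP-D3(BJ)/def2-SVP this step's barrier goes from 21.8 kcal/mol to 19.9 kcal/mol: by -1.9 kcal/mol. The 38 steps of its class computed alike show -1.3 kcal/mol in the median for that change, eight of ten between -2.1 kcal/mol and -0.4 kcal/mol: this step lies inside that span. The barrier at B3LYP/def2-SVP with the class's median added came within 0.9 kcal/mol of the barrier at B3LYP-D3(BJ)/def2-SVP in eight of ten or more of these steps: allow for as much on a next step of the class. Taken as it is, this step's barrier at B3LYP/def2-SVP misses the one at B3LYP-D3(BJ)/def2-SVP by 1.9 kcal/mol; the class's median added gives a sum of 20.5 kcal/mol, 0.6 kcal/mol away: within the allowance. This step belongs to the 38 steps counted.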